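In `COC(=O)[c:3]1o[cH:7][cH:1][cH:2]1`, C3 carries the ester group and C7 a hydrogen, and the ring oxygen joins the two. In `N#Cc1cccc([CH:6]=[O:4])c1`, C6 carries a hydrogen and the benzene ring with its cyano group, and O4 is the carbonyl oxygen on C6.

What do these atoms become? The drawn product is `COC(=O)[C@@:3]12O[C@@H:7]([CH:1]=[CH:2]1)[C@@H:6](c1cccc(C#N)c1)[O:4]2`. C7-C6 forms and C3-O4 forms. C1-C2 rises to a double bond, C6-O4 drops to a single bond, and C7-C1 and C2-C3 each drop to a single bond. The step drawn here, read from left to right, is a hetero-Diels-Alder reaction of a diene with a heterodienophile. At the transition state the reacting atoms form a ring of six, and the path is endo.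

What should this cost, judged from the structures alone? The forecaster reasoned that the furan ring would have to give up its stabilisation. It thought that the ester group on C3 would lose its conjugation with the ring and that the carbonyl on C6 would lose its conjugation with the benzene ring. The forecaster judged a carbonyl a poor partner for a neutral diene in the absence of an acid. The cyano group should help a little, and the ester group should pull the other way. Two new sigma bonds in place of two pi bonds should pay back energy, but the forecaster reasoned that the losses would eat into that gain. The forecaster concluded that the barrier would carry these costs and that the reaction would still release energy.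

How high is the climb, then? The level is ωB97M-V/def2-TZVP//B3LYP-D3(BJ)/def2-SVP in the gas phase, the energies are given in electronic energy and a barrier is counted from the separated molecules, unless something else is named. The calculation finds a 26.1 kcal/mol barrier at ωB97M-V/def2-TZVP//B3LYP-D3(BJ)/def2-SVP in the gas phase, in electronic energy, above the separated molecules. The blind forecast of 30.0 kcal/mol for the barrier in electronic energy above the separated molecules at ωB97M-V/def2-TZVP//B3LYP-D3(BJ)/def2-SVP in the gas phase turned out 3.9 kcal/mol too high.

What becomes of that number in other kinds of energy? First comes a 27.2 kcal/mol barrier at ωB97M-V/def2-TZVP//B3LYP-D3(BJ)/def2-SVP in the gas phase, in electronic energy with zero-point energy, above the separated molecules. Enthalpy brings a 26.6 kcal/mol barrier at ωB97M-V/def2-TZVP//B3LYP-D3(BJ)/def2-SVP in the gas phase, in enthalpy, above the separated molecules. The free energy of activation is the gap in Gibbs energy between the saddle point and the starting molecules, the quantity that enters the rate of a step. Free energy appears with a 40.5 kcal/mol barrier at ωB97M-V/def2-TZVP//B3LYP-D3(BJ)/def2-SVP in the gas phase, in free energy (harmonic, 1 atm), above the separated molecules. The low modes after Grimme bring a 41.9 kcal/mol barrier at ωB97M-V/def2-TZVP//B3LYP-D3(BJ)/def2-SVP in the gas phase, in free energy (low modes after Grimme, 1 atm), above the separated molecules. The standard state is the remaining choice, and the harmonic treatment brings a 38.6 kcal/mol barrier at ωB97M-V/def2-TZVP//B3LYP-D3(BJ)/def2-SVP in the gas phase, in free energy (harmonic, 1 M), above the separated molecules. The low modes after Grimme, in that same state, bring a 40.0 kcal/mol barrier at ωB97M-V/def2-TZVP//B3LYP-D3(BJ)/def2-SVP in the gas phase, in free energy (low modes after Grimme, 1 M), above the separated molecules.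

And the level of theory, on unchanged geometries? Level after level on the same structures (the saddle point and the minima on both sides, from B3LYP-D3(BJ)/def2-SVP), the barrier in electronic energy above the separated molecules in the gas phase reads 26.7 kcal/mol at B3LYP-D3(BJ)/def2-SVP, 30.1 kcal/mol at B3LYP-D3(BJ)/def2-TZVP, 24.5 kcal/mol at PBE0-D3(BJ)/def2-TZVP and 26.1 kcal/mol at ωB97M-V/def2-TZVP. Two of these can be set against the level of the geometries. With B3LYP-D3(BJ)/def2-SVP as the reference, B3LYP-D3(BJ)/def2-TZVP//B3LYP-D3(BJ)/def2-SVP gives a barrier, counted from the separated molecules, that is 3.4 kcal/mol higher, in electronic energy in the gas phase. On the same footing, with B3LYP-D3(BJ)/def2-SVP as the reference, PBE0-D3(BJ)/def2-TZVP//B3LYP-D3(BJ)/def2-SVP gives a barrier, counted from the separated molecules, that is 2.2 kcal/mol lower, in electronic energy in the gas phase.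

Where does the step lead? The step ends with a 7.8 kcal/mol reaction energy at ωB97M-V/def2-TZVP//B3LYP-D3(BJ)/def2-SVP in the gas phase, in electronic energy, between the separate, relaxed molecules of the two sides. The blind forecast of -8.0 kcal/mol for the reaction energy in electronic energy between the separate, relaxed molecules of the two sides at ωB97M-V/def2-TZVP//B3LYP-D3(BJ)/def2-SVP in the gas phase turned out 15.8 kcal/mol too low. The path has a 17.2 kcal/mol reaction energy at ωB97M-V/def2-TZVP//B3LYP-D3(BJ)/def2-SVP in the gas phase, in electronic energy, between the minima at the two ends of the path. The same minima give a 27.0 kcal/mol reaction energy at B3LYP-D3(BJ)/def2-SVP in the gas phase, in electronic energy, between the minima at the two ends of the path.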